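Which bonds change when this hydroxy aldehyde turns into a hydroxy ketone, and what barrier does the step have in two kinds of calculation?

The step as drawn is `CC([CH:8]=[O:2])[C:5](C)([OH:3])[CH2:1]C>>CC([CH:8]([OH:2])[CH2:1]C)[C:5](C)=[O:3]`. A class here gathers steps in which the same bonds change; in this step a carbon-carbon bond forms, a hydrogen-oxygen bond forms, a carbon-carbon bond breaks, a hydrogen-oxygen bond breaks, a carbon-oxygen single bond becomes a double bond and a carbon-oxygen double bond becomes a single bond; its fellow members are steps that start from one molecule, from two public data sets, recomputed here. For the class it counts which bonds change and which of them share an atom, nothing else in the molecule; no member has more than 10 non-hydrogen atoms.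

In the reactant `C[CH2:1][C:5](C)([OH:3])C(C)[CH:8]=[O:2]`, C8 is the carbon of an aldehyde group, bearing one hydrogen and double-bonded to O2. C5 is a tertiary alcohol carbon: it bears a hydroxyl group made of O3 and H3, a methyl group and an ethyl group attached through its methylene carbon C1. One further carbon, with a methyl group of its own, links C8 to C5. Two bonds break and two form. C1-C5 breaks and C8-C1 forms. O3-H3 breaks and O2-H3 forms. C5-O3 rises to a double bond, and C8-O2 drops to a single bond. At the saddle point the reacting atoms C1, C5, O3, H3, O2 and C8 form a ring of six atoms. What is new in the product `C[CH2:1][CH:8]([OH:2])C(C)[C:5](C)=[O:3]` is a ketone group at C5, which keeps its methyl group, and a secondary alcohol at C8, which now carries the ethyl group.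

Electronic energies in the gas phase, barriers from the minimum at the reactant end of the path; both levels on geometries from B3LYP-D3(BJ)/def2-SVP. +6.9 kcal/mol: by so much this step's barrier moves from B3LYP-D3(BJ)/def2-SVP, 59.2 kcal/mol, to ωB97M-V/def2-TZVP, 66.1 kcal/mol. In its class, 178 steps computed alike, the same change comes to +4.3 kcal/mol in the median and to between +1.9 kcal/mol and +7.0 kcal/mol in eight of ten: this step lies inside that span. What carries over to a next step computed alike is the barrier at B3LYP-D3(BJ)/def2-SVP plus the class's median, with an allowance of 2.7 kcal/mol, as an estimate of the barrier at ωB97M-V/def2-TZVP: eight of ten or more of the counted steps lay inside. This step's own barriers, 59.2 kcal/mol at B3LYP-D3(BJ)/def2-SVP and 66.1 kcal/mol at ωB97M-V/def2-TZVP, differ by 6.9 kcal/mol; adding the median gives 63.5 kcal/mol and leaves 2.6 kcal/mol: within the allowance. This step is itself among the 178 steps counted.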